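Notes to self, to reread later. Start at the reactant end, with every bond as drawn: `O=[N+]([O-])c1ccc([C:6]([O:3][CH2:5][CH:4]=[CH2:2])=[S:1])cc1>>O=[N+]([O-])c1ccc([C:6](=[O:3])[S:1][CH2:2][CH:4]=[CH2:5])cc1`. Read the left side atom by atom. C6 sits on the benzene ring, para to the nitro group, and carries two heteroatoms: S1 by a double bond, O3 by a single bond. O3 holds the allyl chain: C5 is the methylene bonded to O3, C4 is next along, and C2 is the terminal methylene, double-bonded to C4. Now the right side. O3 is the double-bonded partner of C6, S1 is single-bonded to both C6 and C2, and the double bond of the chain joins C4 and C5. The step drawn here, read from left to right, is a concerted [3,3] rearrangement of an O-allylic thiono compound to the S-allylic thiolo compound.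

Bookkeeping, from comparing the two sides. S1-C2 is the new bond. O3-C5 breaks. C6-O3 rises to a double bond and S1-C6 drops to a single bond. In the chain, C5-C4 rises to a double bond and C4-C2 drops to a single bond. Walk around the atoms that take part: S1, C6, O3, C5, C4, C2, and back to S1 through the new bond. That makes a ring of six atoms, and at the transition state the calculation finds it as a boat: the six lie roughly as in the boat form of cyclohexane, not as in its chair form.

Time for numbers, and the conventions come with them. Unless something else is named, an energy here is an electronic energy at B3LYP-D3(BJ)/def2-SVP in the gas phase, and a barrier is counted from the minimum at the reactant end of the path. Also, by bond order is meant the Wiberg bond order in the IAO basis, by charge the IAO charge.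

The two bonds to watch are S1-C2 and O3-C5: at 1% of the stretch of the path in which the bonds change the electronic energy at B3LYP-D3(BJ)/def2-SVP in the gas phase is 14.9 kcal/mol above the minimum at the reactant end of the path, with S1-C2 at 2.80 Å (bond order 0.05), O3-C5 at 1.50 Å (0.85).

How high is the top of the path? The climb comes out as a 26.8 kcal/mol barrier in electronic energy above the minimum at the reactant end of the path at B3LYP-D3(BJ)/def2-SVP in the gas phase. Beside it stands a 31.6 kcal/mol barrier in electronic energy above the minimum at the reactant end of the path at ωB97M-V/def2-TZVP//B3LYP-D3(BJ)/def2-SVP in the gas phase. Along the path the bonds change in one stage.

How far have the two drawn bonds got at the top, in bond order? The two forming and breaking bonds have made 43% of their change in bond order at the transition state, on average: by that measure (under 40% early, over 60% late) it is central; where it lies on the way, in per cent of the stretch, is another measure. Where does the transition state lie? The transition state lies at 36% of the stretch of the path in which the bonds change. Back to S1-C2 and O3-C5 at that point: at 36% of the stretch of the path in which the bonds change the electronic energy at B3LYP-D3(BJ)/def2-SVP in the gas phase is 26.8 kcal/mol above the minimum at the reactant end of the path, with S1-C2 at 2.56 Å (bond order 0.32), O3-C5 at 1.91 Å (0.42).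

The point at 36% of that stretch is not the path's end: its energy stands 37.5 kcal/mol above the minimum at the product end of the path. Overall the step has a -10.7 kcal/mol reaction energy in electronic energy between the minima at the two ends of the path at B3LYP-D3(BJ)/def2-SVP in the gas phase.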